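Question: for the ring closure `[H]/[N:3]=[N:1]/[C-:5]=[N+](/C)N.O=[C:7]=[NH:9]>>CN(N)[c:5]1[nH:9][c:7](=O)[nH:3][n:1]1`, say which bonds change, where the transition state lies on the path, and in what order the two new bonds are made.

Start with the structures as drawn. The chain partner `[H]/[N:3]=[N:1]/[C-:5]=[N+](/C)N` carries three reacting atoms in a row. N3 is the terminal nitrogen; it holds one hydrogen and is drawn with a double bond to N1. N1 is joined by a single bond to C5. C5 bears a formal negative charge and is drawn with a double bond to a nitrogen of formal positive charge, and that nitrogen carries a methyl group and an amino group. The other partner, `O=[C:7]=[NH:9]`, is a cumulated chain of three atoms. C7 stands in the middle, with a double bond to oxygen on one side and a double bond to N9 on the other. N9 holds one hydrogen.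

The product `CN(N)[c:5]1[nH:9][c:7](=O)[nH:3][n:1]1` is a ring of five atoms: C5, N9, C7, N3 and N1. Two bonds have to be made to close it. N9-C5 forms, and N3-C7 forms. The oxygen on C7 stays outside the ring as a carbonyl oxygen, and the nitrogen with the methyl and amino groups stays outside on C5, now without formal charge. N3 and N9 each keep their hydrogen. The reacting atoms at the transition state make up this same ring of five.

Three things are open. How high is the climb? Where on the path does the top stand? Do the two new bonds close together or one after the other?

Two conventions come before any number: charges are IAO charges and bond orders are Wiberg bond orders in the IAO basis, and barriers are counted from the complex of the two partners; unless something else is named they are given in electronic energy, in the gas phase, at B3LYP-D3(BJ)/def2-SVP.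

Take the height of the climb. The calculation gives a barrier in electronic energy above the complex of the two partners at B3LYP-D3(BJ)/def2-SVP in the gas phase that comes to 20.2 kcal/mol. The calculation also gives a barrier in electronic energy above the complex of the two partners at ωB97M-V/def2-TZVP//B3LYP-D3(BJ)/def2-SVP in the gas phase that comes to 18.8 kcal/mol. As for the place of the top, the calculation finds that the transition state lies at 38% of the stretch of the path in which the bonds change.

Now follow the path beyond the top and look at the two contacts that close the ring, the one at C5 and the one at C7. What do their lengths and bond orders look like at the middle of the stretch? According to the calculation, at 50% of the stretch of the path in which the bonds change the electronic energy at B3LYP-D3(BJ)/def2-SVP in the gas phase is 18.0 kcal/mol above the complex of the two partners, with N9-C5 at 2.33 Å (bond order 0.29), N3-C7 at 1.52 Å (0.84).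

The next thing to look at is the product end. There the ring is closed, and the question is what the two contacts have become and where the energy stands. The calculation shows that at 100% of that stretch the energy is -37.9 kcal/mol, with N9-C5 at 1.42 Å (bond order 1.07), N3-C7 at 1.38 Å (1.12).

That leaves the order of the two bond formations. The calculation follows each bond order over the whole stretch, and it finds that along the path N9-C5 lags behind N3-C7.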